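The first thought on seeing `C/[CH:1]=[C:5](\C)N.C[CH2:6][O:3]N>>C[CH:1]([C:5](C)(N)[O:3]N)[CH2:6]C` would be an insertion of the double bond into the carbon-oxygen bond. Partner A is `C[CH2:6][O:3]N`, which bears O3 and C6, and partner B is `C/[CH:1]=[C:5](\C)N`, which bears C1 and C5. As drawn, C1 carries a methyl group, and C5 carries a methyl group and an amino group. O3 carries an amino group, and C6 is the methylene end of the ethyl group. The bonds C6-C1 and O3-C5 form, C6-O3 breaks, and C5-C1 drops to a single bond.

The forecaster reasoned that C6 would pass to C1 while O3 closed onto C5, all within one four-center arrangement. The forecaster judged such an arrangement electronically disfavoured for a thermal process. C1 should be the nucleophilic carbon, since the amino group on C5 would push electron density onto it. The forecaster pictured a backside-like displacement at C6 by C1, with O3 as the leaving group. O3 would swing onto C5 to close the new bond. The forecaster inferred the height of the barrier from a poor leaving group, an unactivated primary alkyl carbon and a four-center geometry. The forecaster expected C6-C1 to be typical of a displacement at a saturated carbon. O3-C5 should be a little shorter, since the oxygen would be tethered close to C5. The forecaster pictured the old bond as largely broken and both new bonds as partial, and it concluded that the transition state would sit midway along the path.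

Now to the computed surface. At the saddle point the reacting atoms C1, C5, O3 and C6 form a ring of four atoms. This structure has a single imaginary frequency of 466i cm-1, and the path has a single stage. Unless something else is named, an energy here is an electronic energy at ωB97M-V/def2-TZVP on geometries from B3LYP-D3(BJ)/def2-SVP in the gas phase, and a barrier is counted from the complex of the two partners. For the height of the climb, keeping the structures of the saddle point and of the minima on both sides as B3LYP-D3(BJ)/def2-SVP gave them, the barrier in electronic energy above the complex of the two partners in the gas phase is 74.0 kcal/mol at B3LYP-D3(BJ)/def2-SVP, 84.7 kcal/mol at M06-2X/def2-TZVP and 81.6 kcal/mol at ωB97M-V/def2-TZVP; the blind forecast of 50.0 kcal/mol for the barrier in electronic energy above the complex of the two partners at ωB97M-V/def2-TZVP//B3LYP-D3(BJ)/def2-SVP in the gas phase lies 31.6 kcal/mol under the calculated value. Across the whole step the calculation reports a -23.4 kcal/mol reaction energy in electronic energy between the minima at the two ends of the path at ωB97M-V/def2-TZVP//B3LYP-D3(BJ)/def2-SVP in the gas phase.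

Where does the cost of the saddle geometry lie? On deforming the two molecules, the electronic distortion energy of partner B at B3LYP-D3(BJ)/def2-SVP in the gas phase, 9.3 kcal/mol, is smaller than that of partner A, 71.4 kcal/mol. Between them the calculation finds an electronic interaction energy of -13.2 kcal/mol between the two distorted partners at the transition state at B3LYP-D3(BJ)/def2-SVP in the gas phase. On the frontier orbitals, the gap from the HOMO of partner A to the LUMO of partner B at B3LYP-D3(BJ)/def2-SVP, 8.1 eV, is larger than the gap from the HOMO of partner B to the LUMO of partner A at B3LYP-D3(BJ)/def2-SVP, 6.4 eV. By bond order is meant the Wiberg bond order in the IAO basis, by charge the IAO charge, at B3LYP-D3(BJ)/def2-SVP. Charge passes between the molecules: partner A has taken up 0.20 e of charge at the transition state, and partner B has given up 0.20 e of charge at the transition state.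

The geometry comes next, one bond at a time. The optimised structure has C6-C1 measuring 2.39 Å at the transition state; the forecast of 2.20 Å for C6-C1 is 0.19 Å shorter than the calculated value. For the other new bond, the same structure shows O3-C5 measuring 2.01 Å; the forecast of 2.05 Å for O3-C5 is 0.04 Å longer than the calculated value and counts as a hit. The bond under cleavage runs from C6-O3 measuring 1.42 Å at the reactant end of the path to C6-O3 measuring 2.11 Å at the transition state.

What remains is the place of the saddle point on the path. The structure carries a C6-C1 bond order of 0.41, an O3-C5 bond order of 0.30 and a C6-O3 bond order of 0.39. The double bond of partner B shows a C5-C1 bond order of 1.34. C6-C1 has covered 41% of the way to its product bond order, and O3-C5 has covered 34% of the way to its product bond order. C6-O3 has covered 60% of the way to its product bond order. Over the three bonds the calculation reports a synchronicity of 0.84 at the transition state. On average the three forming and breaking bonds stand at 45% of their change in bond order at the transition state. On the position along the path, the blind forecast that the transition state would be central holds: this is a central transition state.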